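The 2-fluorophenyl member is drawn as `COC(=O)[C:9]1=[C:6](c2ccccc2F)[N:3](C)[C:7](=[O:2])[C:10]1=[O:1]>>COC(=O)[C:9](/[C:6](c1ccccc1F)=[N:3]/C)=[C:10]=[O:1].[C-:7]#[O+:2]`, and the pentafluorophenyl member as `COC(=O)[C:9]1=[C:6](c2c(F)c(F)c(F)c(F)c2F)[N:3](C)[C:7](=[O:2])[C:10]1=[O:1]>>COC(=O)[C:9](/[C:6](c1c(F)c(F)c(F)c(F)c1F)=[N:3]/C)=[C:10]=[O:1].[C-:7]#[O+:2]`.

The two reactions drawn here belong to one class: read from left to right, each is a loss of carbon monoxide from a pyrrole-2,3-dione to an imidoylketene.

Both reactions start from one skeleton, a five-membered ring of N3, C6, C9, C10 and C7. N3 carries a methyl group, C9 a methyl ester group, C7 the carbonyl oxygen O2 and C10 the carbonyl oxygen O1, and the ring double bond joins C9 and C6. The same changes are drawn for the two members. Two bonds break, N3-C7 and C7-C10, and no bond forms between atoms that were apart. C7 leaves the ring with O2 as carbon monoxide, and C7-O2 rises to a triple bond. In the open chain that remains, N3-C6 rises to a double bond, C9-C6 drops to a single bond and C10-C9 rises to a double bond. The organic product of each member is an imidoylketene: its ketene end runs C9, C10, O1, with the ester group on C9, and its imine end runs C6, N3, with the methyl group on N3.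

The one group that is changed is the aryl group on C6. In the 2-fluorophenyl member it is a phenyl ring with one fluorine beside the carbon attached to C6; in the pentafluorophenyl member, a phenyl ring with fluorine on all five free positions. C6 is an end of neither breaking bond. It is bonded directly to N3, an end of N3-C7, and stands two bonds from C7. The aryl group remains on C6 in the product.

A gap is called only where it is larger than 1.0 kcal/mol; the two barriers have the same kind of zero: the reactant at its lowest located minimum; all barriers here are electronic energies from one level, B3LYP-D3(BJ)/def2-SVP; the geometries come from the gas phase for both media.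

In the gas phase the barrier is 45.4 kcal/mol for the 2-fluorophenyl member and 43.8 kcal/mol for the pentafluorophenyl member; the gap is 1.6 kcal/mol, and the lower barrier is the pentafluorophenyl member's.

In a conductor-like polarizable continuum model of toluene the calculation gives 48.7 kcal/mol for the 2-fluorophenyl member and 46.8 kcal/mol for the pentafluorophenyl member; the gap is 1.9 kcal/mol, and the lower barrier is the pentafluorophenyl member's.

With the change of medium the 2-fluorophenyl member's barrier moves by +3.3 kcal/mol and the pentafluorophenyl member's by +3.0 kcal/mol: the gap (the pentafluorophenyl member's barrier less the 2-fluorophenyl member's) goes from -1.6 kcal/mol to -1.9 kcal/mol and so moves by 0.3 kcal/mol.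

Taking the counted pairs of the class together, 202 pairs of 139 reactions, barriers move by 2.7 kcal/mol in the median, gaps by 0.4 kcal/mol, each taken without its sign; in eight of ten pairs the gap moves by 0.9 kcal/mol at most; where the gap is called in the gas phase, in 139 pairs, the order holds in the conductor-like model of toluene in 134, turns in none and is too close to call in 5; this pair is among those counted.

Turning to a further pair of the class, the gap in the conductor-like model of toluene is estimated as the gap in the gas phase, plus or minus 0.9 kcal/mol in eight cases of ten; a single barrier is another matter: its median move, 2.7 kcal/mol, is at least twice the gap's, 0.4 kcal/mol; what is counted is what the change of medium does to a pair's gap, not the error of the continuum model.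

This pair's gap moves by 0.3 kcal/mol, within the allowance of 0.9 kcal/mol; the pair's order holds: the pentafluorophenyl member has the lower barrier in the gas phase and in the conductor-like model of toluene.

How often such an estimate holds was counted on some computed cases of the class; for further cases it may hold less often.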